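Three hydrogen atoms and one pyridine ring sit on the reacting atoms in `[CH:9]#[N+:8][NH-:2].c1cc([C:4]#[CH:3])ccn1>>c1cc(-[c:4]2[cH:9][n:8][nH:2][cH:3]2)ccn1`. The step drawn here, read from left to right, is a 1,3-dipolar cycloaddition of a nitrile imine to an alkyne. In `[CH:9]#[N+:8][NH-:2]`, C9 bears one hydrogen and is triply bonded to N8, which carries the formal positive charge; N2, singly bonded to N8, bears one hydrogen and the formal negative charge. In `[CH:3]#[C:4]c1ccncc1`, C3 is the terminal alkyne carbon with its hydrogen, and C4 carries the pyridine ring at the position para to the ring nitrogen. Two bonds form: C9-C4 joins the carbon end of the nitrile imine to the substituted alkyne carbon, and N2-C3 joins its nitrogen end to the terminal alkyne carbon. The product `c1cc(-[c:4]2[cH:9][n:8][nH:2][cH:3]2)ccn1` is a pyrazole with the ring atoms in the order N2, N8, C9, C4, C3, the pyridine ring on C4 and the hydrogen on N2. C9-N8 and C4-C3, triple as drawn in the reactants, are ring bonds of the pyrazole. The drawn product carries no formal charges on N8 and N2. As its zero a barrier has the separated molecules; one level serves throughout, B3LYP-D3(BJ)/def2-SVP, and the energies are electronic; nothing was optimised in a solvent model: the gas-phase geometries are kept, and the energy in such a model is computed on them as they are. The barrier of this step is 6.2 kcal/mol in the gas phase, 7.3 kcal/mol in a conductor-like polarizable continuum model of toluene, a shift of +1.1 kcal/mol with the change of medium. With 341 steps of this class counted, this change of medium moves the barrier by +1.2 kcal/mol in the median; +0.8 kcal/mol to +1.7 kcal/mol covers eight of ten steps; this step, itself counted, lies within that span. When a further step of the class is taken up, the estimate of the barrier in the conductor-like model of toluene is the value in the gas phase plus 1.2 kcal/mol, plus or minus 0.5 kcal/mol, the farthest that the span runs from its median; the margin speaks of the shift alone and leaves open whether the continuum model is right. With this step's own numbers the rule reads 6.2 kcal/mol plus 1.2 kcal/mol, or 7.4 kcal/mol; in the conductor-like model of toluene the calculation finds 7.3 kcal/mol, so that 0.1 kcal/mol lies between the two, inside the margin; with nothing added the gap would be 1.1 kcal/mol.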